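The question is what the step `C=CC[N:8]=[N+:7]=[N-:3].CC(=O)[C:4](C)=[CH2:6]>>C=CC[N:8]1[N:7]=[N:3][C@@:4](C)(C(C)=O)[CH2:6]1` costs, how long its two forming bonds are at the transition state, and where on the path that transition state stands. The forecaster could see these structures, the bonds that change, the level, the medium and what was asked, and it could see no number of the calculation.

As drawn, from left to right, this step is a 1,3-dipolar cycloaddition of an azide to an alkene. Partner A is `C=CC[N:8]=[N+:7]=[N-:3]`, which bears N3, N7 and N8, and partner B is `[CH2:6]=[C:4](C)C(C)=O`, which bears C4 and C6. In partner A the chain of N8, N7 and N3 is open, with the allyl group on N8 and N3 at the free end. Partner B has a double bond between C4 and C6. C4 also carries a methyl group and an acetyl group, and C6 is a bare methylene end. The drawing joins N8 to C6 and N3 to C4, so a five-membered ring closes from the three nitrogens and the two carbons. In the same drawing C6-C4 drops to a single bond, and so does N8-N7.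

The forecaster reasoned that the azide would have to bend and the alkene would have to pyramidalize before much bonding could develop. It thought the acetyl group should help by lowering the acceptor orbital of the alkene. It expected the methyl group on C4 to hinder approach and to raise that orbital slightly. It reasoned that counting from the complex of the two partners would add a little, since weak contacts would stabilise that complex. The forecaster judged these terms together and fixed a figure for the barrier above that complex.

For the lengths, the forecaster reasoned that C4 would become a quaternary carbon with a methyl and an acetyl group. That should make the approach of N3 to C4 difficult, and N3-C4 should be the longer forming bond. It expected C6 to be the more exposed end, so that N8 could come closer and N8-C6 would be the shorter forming bond. The forecaster concluded that both bonds would stay distant from their final single-bond lengths. It inferred that the transition state would be central.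

In the calculation, along the path the bonds change in one stage. The first thing to settle is the geometry of the saddle point. The optimised structure has N8-C6 at 2.04 Å at the transition state, and the forecast of 2.14 Å for N8-C6 came out 0.10 Å too long, which counts as a hit. For the other forming bond it has N3-C4 at 2.30 Å. The forecast of 2.32 Å for N3-C4 came out 0.02 Å too long, which counts as a hit. Side by side, N3-C4 at the transition state, 2.30 Å, is longer than N8-C6, 2.04 Å. For scale, the path ends with N8-C6 at 1.46 Å at the product end of the path and N3-C4 at 1.51 Å.

Bonding is the next question. By bond order is meant the Wiberg bond order in the IAO basis, by charge the IAO charge, at B3LYP-D3(BJ)/def2-SVP. The new bonds stand at a bond order of 0.39 for N8-C6 at the transition state and a bond order of 0.27 for N3-C4. The bonds already present in the partners stand at a bond order of 1.43 for N8-N7, a bond order of 2.12 for N7-N3 and a bond order of 1.48 for C6-C4. N8-C6 has made 39% of its change in bond order, and N3-C4 has made 28% of its change in bond order. The two forming bonds have made 34% of their change in bond order on average, with a synchronicity of 0.83 at the transition state. The blind forecast that the transition state would be central does not hold: the saddle point is early.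

The charges come next. On N8 the path goes from a charge of -0.28 e on N8 at the reactant end of the path to a charge of -0.17 e on N8 at the transition state. On N3 it goes from a charge of -0.21 e on N3 at the reactant end of the path to a charge of -0.17 e on N3 at the transition state. Between the partners, partner A has given up 0.03 e of charge at the transition state, and partner B has taken up 0.03 e of charge at the transition state. The frontier orbitals belong beside these charges. Partner A has the HOMO of partner A at -7.1 eV at B3LYP-D3(BJ)/def2-SVP and the LUMO of partner A at -0.8 eV at B3LYP-D3(BJ)/def2-SVP. Partner B has the HOMO of partner B at -6.8 eV at B3LYP-D3(BJ)/def2-SVP and the LUMO of partner B at -1.5 eV at B3LYP-D3(BJ)/def2-SVP. Across the two partners, the gap from the HOMO of partner A to the LUMO of partner B at B3LYP-D3(BJ)/def2-SVP, 5.6 eV, is smaller than the gap from the HOMO of partner B to the LUMO of partner A at B3LYP-D3(BJ)/def2-SVP, 6.0 eV.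

Energy is the last question. Energies are given in electronic energy at ωB97M-V/def2-TZVP//B3LYP-D3(BJ)/def2-SVP in the gas phase and a barrier is counted from the complex of the two partners, unless something else is named. The whole step comes with a reaction energy that comes to -27.5 kcal/mol in electronic energy between the minima at the two ends of the path at ωB97M-V/def2-TZVP//B3LYP-D3(BJ)/def2-SVP in the gas phase. The cost of distortion is the first term on the way to the barrier. Here the electronic distortion energy of partner A at B3LYP-D3(BJ)/def2-SVP in the gas phase, 18.6 kcal/mol, is larger than that of partner B, 8.2 kcal/mol. Against that cost stands the attraction of the partners, and the 18.6 kcal/mol of electronic energy to distort partner A, the 8.2 kcal/mol of electronic energy to distort partner B and the electronic interaction energy of -18.4 kcal/mol between them add up to the barrier of 8.4 kcal/mol in electronic energy above the separated molecules at B3LYP-D3(BJ)/def2-SVP in the gas phase. Counted from the complex of the two partners, the calculation arrives at a 19.0 kcal/mol barrier in electronic energy above the complex of the two partners at ωB97M-V/def2-TZVP//B3LYP-D3(BJ)/def2-SVP in the gas phase. The blind forecast of 22.0 kcal/mol for the barrier in electronic energy above the complex of the two partners at ωB97M-V/def2-TZVP//B3LYP-D3(BJ)/def2-SVP in the gas phase came out 3.0 kcal/mol too high.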